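Bonds to track in `CC[C@@:1]1(C2CCC2)[CH2:4][C:3](=O)[O:6]1>>CC[C:1](C1CCC1)=[O:6].O=[C:3]=[CH2:4]`: C4-C1 and O6-C3 are the two that have to break, and no bond has to be made between atoms that were apart. As drawn, from left to right, this step is a [2+2] cycloreversion of a beta-lactone to a ketene and a carbonyl compound. The left side, `CC[C@@:1]1(C2CCC2)[CH2:4][C:3](=O)[O:6]1`, is the beta-lactone, a four-membered ring running C1, C4, C3, O6 and back to C1. C1 is a stereocentre, and besides its two ring bonds it carries an ethyl group and a cyclobutyl group. C4 is a plain methylene with two hydrogens. C3 is the carbonyl carbon of the lactone, with its exocyclic oxygen, and O6 is the ring oxygen that joins C3 to C1. The right side is two separate molecules. One is `CC[C:1](=[O:6])C1CCC1`, a ketone with the ethyl and cyclobutyl groups on its carbonyl carbon C1 and with O6 as its carbonyl oxygen. The other is `[CH2:4]=[C:3]=O`, the ketene, with C4 as its methylene end and C3 carrying the exocyclic oxygen. New on the product side: C1-O6 rises to a double bond, and C4-C3 rises to a double bond. The stereocentre is gone on the right, where C1 has three neighbours. By reaction energy is meant the difference between the separate, relaxed molecules of the two sides; the comparison is of electronic energies in the gas phase; only the level of the energy changes: the geometries are those of B3LYP-D3(BJ)/def2-SVP. At B3LYP-D3(BJ)/def2-SVP this step's reaction energy is 28.7 kcal/mol; at ωB97M-V/def2-TZVP it is 29.7 kcal/mol; the shift is +1.0 kcal/mol. Over 167 counted steps of this class, the median shift is +1.3 kcal/mol, with eight of ten between 0.0 kcal/mol and +1.8 kcal/mol; among those counted, this step lies inside that span. For a further step in this class, add 1.3 kcal/mol to the value at B3LYP-D3(BJ)/def2-SVP, and the result estimates its reaction energy at ωB97M-V/def2-TZVP; the margin is 1.3 kcal/mol, that span's farthest reach from its median; that margin is on the change of level alone. Applied to this step, the rule turns 28.7 kcal/mol into 30.0 kcal/mol (plus 1.3 kcal/mol); the value computed at ωB97M-V/def2-TZVP is 29.7 kcal/mol, 0.3 kcal/mol away, inside the margin.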